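The question: what happens, bond by bond and in energy, along the path of the reaction `c1ccc([C:2]([CH:9]=[C:8]=[O:4])=[O:10])cc1.C[C:3](C(F)(F)F)=[O:7]>>C[C@@:3]1(C(F)(F)F)[O:10][C:2](c2ccccc2)=[CH:9][C:8](=[O:4])[O:7]1`?

The answer begins with the structures. In `[O:4]=[C:8]=[CH:9][C:2](=[O:10])c1ccccc1` the carbon C2 carries the phenyl ring and the carbonyl oxygen O10, and its other neighbour is C9, a carbon with one hydrogen. C9 is joined to C8, the ketene carbon, which also bears O4. In `C[C:3](=[O:7])C(F)(F)F` the carbonyl carbon C3 carries a methyl group and a trifluoromethyl group, and its oxygen is O7. The chain O10, C2, C9, C8 links four atoms, and C3 and O7 are the pair that joins its two ends. The drawn product `C[C@]1(C(F)(F)F)OC(=O)C=C(c2ccccc2)O1` contains a six-membered ring with two oxygen atoms in it.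

Two bonds form: O10-C3 and C8-O7. As drawn, C3-O7 drops to a single bond, O10-C2 drops to a single bond, C9-C8 drops to a single bond, and C2-C9 rises to a double bond. The phenyl ring stays on C2, O4 stays on C8 as the carbonyl oxygen, and C3 keeps its methyl and trifluoromethyl groups.

The step drawn here, read from left to right, is a [4+2] cycloaddition of an alpha-oxoketene with a carbonyl compound to a 1,3-dioxin-4-one.

What the drawing leaves open is how high the barrier stands and how the two new bonds share the path. The level is B3LYP-D3(BJ)/def2-SVP in the gas phase and the energies are given in electronic energy, unless something else is named; a barrier is counted from the complex of the two partners. Bond orders are Wiberg bond orders in the IAO basis.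

The atoms to watch are O10 with C3 and C8 with O7. In the calculation, at 1% of the stretch of the path in which the bonds change the electronic energy at B3LYP-D3(BJ)/def2-SVP in the gas phase is 2.8 kcal/mol above the complex of the two partners, with O10-C3 at 2.34 Å (bond order 0.08), C8-O7 at 2.49 Å (0.05).

Where does the transition state lie? The transition state comes at 44% of the stretch of the path in which the bonds change. Judged by how far the bond changes have come, the transition state is early.

How high does the energy stand there? The calculation finds a barrier of 5.1 kcal/mol in electronic energy above the complex of the two partners at B3LYP-D3(BJ)/def2-SVP in the gas phase. Beside it stands a barrier of 8.9 kcal/mol in electronic energy above the complex of the two partners at ωB97M-V/def2-TZVP//B3LYP-D3(BJ)/def2-SVP in the gas phase.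

Which of the two new bonds has come further at the transition state? At the transition state, O10-C3 and C8-O7 are about equally far along.

Do O10-C3 and C8-O7 change together or one after the other? Along the path O10-C3 and C8-O7 change together.

Where along the stretch does each of them reach the middle of its change? O10-C3 reaches half of its change at 65% of the stretch of the path in which the bonds change, and C8-O7 reaches half of its change at 67% of that stretch. The path has a single stage.

O10 with C3 and C8 with O7 are the pairs to read again. By the calculation, at 97% of the stretch of the path in which the bonds change the electronic energy at B3LYP-D3(BJ)/def2-SVP in the gas phase is 17.4 kcal/mol below the complex of the two partners, with O10-C3 at 1.48 Å (bond order 0.87), C8-O7 at 1.44 Å (0.89). The point at 97% of that stretch is not the path's end: its energy stands 6.6 kcal/mol above the minimum at the product end of the path. The calculation gives a reaction energy in electronic energy between the minima at the two ends of the path at B3LYP-D3(BJ)/def2-SVP in the gas phase that comes to -24.0 kcal/mol.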